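What does the step `O=C1CC[N+:3](=[CH2:2])[N-:7]1.C=CC[CH:1]=[CH2:6]>>C=CC[C@H:1]1[CH2:2][N:3]2CCC(=O)[N:7]2[CH2:6]1` build from its two molecules, and which bonds differ between its two sides?

The azomethine imine `O=C1CC[N+:3](=[CH2:2])[N-:7]1` carries a methylene carbon, C2, doubly bonded to the cationic ring nitrogen N3. Next to N3 stands the anionic nitrogen N7, which also bears the ring carbonyl group. Its five-membered ring consists of N3, N7, the carbonyl carbon and two methylene carbons. The alkene `C=CC[CH:1]=[CH2:6]` is a chain of five carbons with a double bond at each end. Its reacting double bond is C1-C6: C6 is a terminal methylene carbon, and C1 carries one hydrogen and an allyl group.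

As drawn, from left to right, this step is a 1,3-dipolar cycloaddition of an azomethine imine to an alkene.

The product `C=CC[C@H:1]1[CH2:2][N:3]2CCC(=O)[N:7]2[CH2:6]1` is a neutral bicyclic molecule. The new bond C2-C1 joins the methylene carbon of the imine part to the allyl-bearing carbon. The new bond N7-C6 joins the anionic nitrogen to the terminal alkene carbon. C2-N3 drops to a single bond, and C1-C6 drops to a single bond. A second five-membered ring closes through C1, C2, N3, N7 and C6, and it shares both nitrogens with the first ring. The formal charges on N3 and N7 are gone. C1 is a stereocentre in the product, bearing the allyl group, one hydrogen, C2 and C6.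

The energies are electronic, in the gas phase; the geometries come from B3LYP-D3(BJ)/def2-SVP and stay the same at both levels; a reaction energy is the difference between the separate, relaxed molecules of the two sides. The reaction energy of this step is -42.9 kcal/mol at M06-2X/def2-TZVP, -45.6 kcal/mol at ωB97M-V/def2-TZVP; that is a shift of -2.7 kcal/mol. In this class, with 238 steps counted, the same change of level shifts the reaction energy by -2.9 kcal/mol in the median, by -3.4 kcal/mol to -2.3 kcal/mol in eight of ten; among those counted, this step lies inside that span. As to a further step of the class, its reaction energy at M06-2X/def2-TZVP less 2.9 kcal/mol stands for the one at ωB97M-V/def2-TZVP; 0.6 kcal/mol is the margin, that span's farthest reach from its median; such a margin covers the move from one level to the other and says nothing of the error left at the second. For this step the rule yields -42.9 kcal/mol less 2.9 kcal/mol, that is -45.8 kcal/mol, where ωB97M-V/def2-TZVP gives -45.6 kcal/mol; the difference, 0.2 kcal/mol, is inside the margin.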